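`[H]/N=[C:2](/C)[C:8](=[O:1])[C:6]#C`

C2-C6 has to be made, and C8-C2 and C8-C6 have to be broken, in `[H]/N=[C:2](/C)[C:8](=[O:1])[C:6]#C>>[O+:1]#[C-:8].[H]/N=[C:2](/C)[C:6]#C`. The reactant `[H]/N=[C:2](/C)[C:8](=[O:1])[C:6]#C` is a short chain with C8 in the middle. C8 is the carbonyl carbon, double-bonded to O1. On one side it carries C2, which bears a methyl group and a double bond to nitrogen, and that nitrogen carries a hydrogen. On the other side it carries C6, the inner carbon of a terminal triple bond.

On the right of the arrow stand two molecules. C8 and O1 have left as carbon monoxide, `[C-:8]#[O+:1]`, drawn with a triple bond, a positive charge on O1 and a negative charge on C8. The other molecule is `[H]/N=[C:2](/C)[C:6]#C`, in which C2 and C6 are bonded directly. The double bond to nitrogen and the triple bond at C6 are drawn the same on both sides. So the whole job is to lift one carbonyl unit out of a chain and join its two neighbours to each other.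

A few questions are open. Where on the path does the transition state lie, and how high is it? How many stages does the path have? Do the bonds change together or one after the other?

For the numbers to come, what follows is electronic energy at B3LYP-D3(BJ)/def2-SVP in the gas phase wherever nothing else is named, with each barrier counted from the minimum at the reactant end of the path. As for the bonds, by bond order is meant the Wiberg bond order in the IAO basis.

Start with the position of the transition state: the transition state lies at 42% of the stretch of the path in which the bonds change, and judged by how far the bond changes have come, the transition state is early. At the transition state C2, C6 and C8 form a three-membered ring, and C8-O1 lies outside that ring. The bonds of that ring are the ones to look at. Along the path, at 42% of the stretch of the path in which the bonds change the electronic energy at B3LYP-D3(BJ)/def2-SVP in the gas phase is 81.1 kcal/mol above the minimum at the reactant end of the path, with C2-C6 at 1.81 Å (bond order 0.50), C8-C2 at 1.50 Å (0.91), C8-C6 at 2.01 Å (0.34). The barrier comes out as an 81.1 kcal/mol barrier in electronic energy above the minimum at the reactant end of the path at B3LYP-D3(BJ)/def2-SVP in the gas phase. Beside it stands an 80.3 kcal/mol barrier in electronic energy above the minimum at the reactant end of the path at ωB97M-V/def2-TZVP//B3LYP-D3(BJ)/def2-SVP in the gas phase.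

The stages come next: the path has a single stage. As for the sequence of the bonds, along the path C8-C2 lags behind C8-C6, and along the path C2-C6 changes before C8-C2.

The bond to watch next is C8-C2, which ties C8 to the carbon bearing the methyl group. At 76% of the stretch of the path in which the bonds change the electronic energy at B3LYP-D3(BJ)/def2-SVP in the gas phase is 45.9 kcal/mol above the minimum at the reactant end of the path, with C2-C6 at 1.50 Å (bond order 0.97), C8-C2 at 1.84 Å (0.37), C8-C6 at 2.29 Å (0.07). At 76% of that stretch the path is not yet at its end: the energy there lies 39.6 kcal/mol above the minimum at the product end of the path. The step carries a 6.3 kcal/mol reaction energy in electronic energy between the minima at the two ends of the path at B3LYP-D3(BJ)/def2-SVP in the gas phase. On the same geometries the more reliable ωB97M-V/def2-TZVP gives this step a reaction energy of -1.2 kcal/mol.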